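Read the drawn reaction from the left: `CC[C:5](=[O:7])/[CH:4]=[C:8](/C)[O:3][C:1](=O)c1ccccn1>>CC/[C:5]([O:7][C:1](=O)c1ccccn1)=[CH:4]/[C:8](C)=[O:3]`. On the left, C5 carries an ethyl group and is doubly bonded to O7, a ketone oxygen. C5 is joined to C4, a carbon with one hydrogen, and C4 is doubly bonded to C8. C8 carries a methyl group and O3. O3 is bonded to C1, the carbonyl carbon of an ester, and C1 is joined to a pyridine ring at the ring carbon next to the ring nitrogen.

On the right, C5 still has its ethyl group and C8 its methyl group, but C1 is now bonded to O7, and O3 is a ketone oxygen on C8. Read bond by bond, O7-C1 forms and O3-C1 breaks. C5-C4 rises to a double bond, and C8-O3 rises to a double bond. O7-C5 drops to a single bond, and C4-C8 drops to a single bond. The pyridine ring and the carbonyl oxygen on C1 stand unchanged on both sides.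

As drawn, from left to right, this step is a 1,5-shift of an acyl group between the two oxygens of an enol ester of a 1,3-dicarbonyl compound.

This leaves several things open. In how many stages does the path run? Where along it does the transition state lie, and how high is the barrier? Do O7-C1 and O3-C1 change together or one after the other? And how do the two ends of the path compare in energy?

The atoms to watch are C1 and the two oxygens O7 and O3. By bond order is meant the Wiberg bond order in the IAO basis. Along the path, energies are given in electronic energy at B3LYP-D3(BJ)/def2-SVP in the gas phase, unless something else is named, and a barrier is counted from the minimum at the reactant end of the path. Here is C1 with O7 on one side and O3 on the other. 2% into the stretch of the path in which the bonds change, the electronic energy at B3LYP-D3(BJ)/def2-SVP in the gas phase stands at 4.1 kcal/mol above the minimum at the reactant end of the path; O7-C1 is 2.37 Å long (bond order 0.06), O3-C1 is 1.39 Å long (0.94).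

What of the number of stages? The path runs in one stage.

The next place to look is the top of the climb. The transition state comes at 52% of the stretch of the path in which the bonds change, and judged by how far the bond changes have come, the transition state is central. The same three atoms come next, at that saddle point. 52% into the stretch of the path in which the bonds change, the electronic energy at B3LYP-D3(BJ)/def2-SVP in the gas phase stands at 13.5 kcal/mol above the minimum at the reactant end of the path; O7-C1 is 1.67 Å long (bond order 0.54), O3-C1 is 1.67 Å long (0.54).

How high does this saddle point stand? The calculation gives a 13.5 kcal/mol barrier in electronic energy above the minimum at the reactant end of the path at B3LYP-D3(BJ)/def2-SVP in the gas phase. Right beside it stands a 14.2 kcal/mol barrier in electronic energy above the minimum at the reactant end of the path at ωB97M-V/def2-TZVP//B3LYP-D3(BJ)/def2-SVP in the gas phase.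

And the two bonds to C1, do they change together or one after the other? O7-C1 is half changed at 50% of the stretch of the path in which the bonds change, and O3-C1 is half changed at 53% of that stretch.

Past the saddle point, the atoms to look at are still C1, O7 and O3, now close to the far side of the stretch. 99% into the stretch of the path in which the bonds change, the electronic energy at B3LYP-D3(BJ)/def2-SVP in the gas phase stands at 4.1 kcal/mol above the minimum at the reactant end of the path; O7-C1 is 1.39 Å long (bond order 0.93), O3-C1 is 2.37 Å long (0.06). The point at 99% of that stretch is not the path's end: its energy stands 3.6 kcal/mol above the minimum at the product end of the path. The step has a reaction energy in electronic energy between the minima at the two ends of the path at B3LYP-D3(BJ)/def2-SVP in the gas phase that comes to 0.5 kcal/mol.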